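The frontier orbitals of the two molecules open the reading of this reaction: `Fc1ccc([C:7]([CH:3]=[CH2:5])=[CH2:8])cc1.O=[N+]([O-])[CH:6]=[CH2:4]>>O=[N+]([O-])[C@H:6]1[CH2:5][CH:3]=[C:7](c2ccc(F)cc2)[CH2:8][CH2:4]1`. The step drawn here, read from left to right, is a Diels-Alder reaction. Of the two molecules, partner A is `[CH2:5]=[CH:3][C:7](=[CH2:8])c1ccc(F)cc1`, which bears C3, C5, C7 and C8, and partner B is `[CH2:4]=[CH:6][N+](=O)[O-]`, which bears C4 and C6. The calculation places the HOMO of partner A at -6.3 eV at B3LYP-D3(BJ)/def2-SVP and the LUMO of partner A at -1.3 eV at B3LYP-D3(BJ)/def2-SVP. Opposite these stand the HOMO of partner B at -8.2 eV at B3LYP-D3(BJ)/def2-SVP and the LUMO of partner B at -2.7 eV at B3LYP-D3(BJ)/def2-SVP. Which pairing of an occupied orbital with an empty one lies closer in energy? The gap from the HOMO of partner B to the LUMO of partner A at B3LYP-D3(BJ)/def2-SVP, 6.9 eV, is larger than the gap from the HOMO of partner A to the LUMO of partner B at B3LYP-D3(BJ)/def2-SVP, 3.6 eV.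

The drawn structures set out the work of the step. Partner A holds two carbon-carbon double bonds, C5-C3 and C7-C8, joined through C3-C7, and the fluorophenyl ring stands on C7. Partner B holds one double bond, C6-C4, with the nitro group on C6. Two bonds form, C5-C6 and C8-C4. In the same step C5-C3, C7-C8 and C6-C4 each drop to a single bond, and C3-C7 rises to a double bond. The product is a six-membered ring bearing the nitro group and the fluorophenyl ring. Do the two new bonds grow at one pace, or does one of them run ahead? Where along the path does the transition state lie? What does it cost to bring the partners into its shape, and how high is the barrier?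

The saddle point is the exo one, and its reacting atoms form a ring of six atoms. It has a single imaginary frequency of 412i cm-1, and the path runs in one stage. For the analysis of the bonds, the bond orders are of Wiberg's kind, in the IAO basis and the charges are IAO charges, at B3LYP-D3(BJ)/def2-SVP. Geometry comes next: C8-C4 at the transition state, 2.08 Å, is shorter than C5-C6, 2.55 Å. In bond order, the bond order of C5-C6 at the transition state, 0.21, is smaller than that of C8-C4, 0.44. On average the two forming bonds stand at 32% of their change in bond order at the transition state, and the transition state is early. Along the path C8-C4 changes before C5-C6, and the structure carries a synchronicity of 0.65 at the transition state. Which partner has passed electrons to the other by this point? Partner A has given up 0.16 e of charge at the transition state, and partner B has taken up 0.16 e of charge at the transition state.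

The energies come next, and unless something else is named, barriers are counted from the separated molecules and given in electronic energy, in the gas phase, at ωB97M-V/def2-TZVP//B3LYP-D3(BJ)/def2-SVP. Bending each partner into its transition-state shape has a price: the electronic distortion energy of partner A at B3LYP-D3(BJ)/def2-SVP in the gas phase, 14.5 kcal/mol, is larger than that of partner B, 9.6 kcal/mol. Against this cost stands an electronic interaction energy of -18.3 kcal/mol between the two distorted partners at the transition state at B3LYP-D3(BJ)/def2-SVP in the gas phase. For the climb itself, the calculation gives a barrier that comes to 14.1 kcal/mol in electronic energy above the separated molecules at ωB97M-V/def2-TZVP//B3LYP-D3(BJ)/def2-SVP in the gas phase. The step ends with a reaction energy of -52.0 kcal/mol in electronic energy between the separate, relaxed molecules of the two sides at ωB97M-V/def2-TZVP//B3LYP-D3(BJ)/def2-SVP in the gas phase.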